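Let us put both partners on the board and read what sits where. The first is `CC(O)[C:4]#[CH:10]`, a terminal alkyne. C10 is the end carbon and carries one hydrogen. C4 is the inner carbon, and its neighbour is a carbon that bears a methyl group and a hydroxyl group. The second partner is `[OH:8][NH:3][NH2:1]`. Here N3 stands in the middle, bonded to the amino nitrogen N1, to the oxygen O8 and to the hydrogen H3, while O8 carries the hydrogen H8.

On the product side we have `CC(O)[CH:4]=[CH2:10]` and `[O:8]=[N:3][NH2:1]`. Two hydrogens have changed owner. C4-H3 forms and N3-H3 breaks; C10-H8 forms and O8-H8 breaks. The triple bond C4-C10 drops to a double bond, and N3-O8 rises to a double bond. If we trace the atoms C4, H3, N3, O8, H8 and C10 around, we get the six-membered ring of the transition state, and N1 hangs outside it on N3.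

What do we want to know? How high is the barrier? Where on the path does the transition state lie? Which of the two hydrogens has travelled further when we reach it? And does the path run through in one go or pause on the way?

Two conventions, then we walk. For the bonds, by bond order is meant the Wiberg bond order in the IAO basis. For the energies, unless something else is named, an energy here is an electronic energy at B3LYP-D3(BJ)/def2-SVP in the gas phase, and a barrier is counted from the complex of the two partners.

We start near the reactant end and look at the two hydrogens, each between its old and its new partner: at 26% of the stretch of the path in which the bonds change the electronic energy at B3LYP-D3(BJ)/def2-SVP in the gas phase is 16.6 kcal/mol above the complex of the two partners, with C4-H3 at 1.79 Å (bond order 0.07), C10-H8 at 1.61 Å (0.17), N3-H3 at 1.03 Å (0.84), O8-H8 at 1.03 Å (0.70).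

Next we look for the top. In the calculation, the transition state lies at 43% of the stretch of the path in which the bonds change, and judged by how far the bond changes have come, the transition state is early. The climb comes out as a barrier in electronic energy above the complex of the two partners at B3LYP-D3(BJ)/def2-SVP in the gas phase that comes to 25.8 kcal/mol. On the same geometries the second method gives a barrier in electronic energy above the complex of the two partners at ωB97M-V/def2-TZVP//B3LYP-D3(BJ)/def2-SVP in the gas phase that comes to 36.8 kcal/mol.

Now the two hydrogens at the top. On the side of H8, at the transition state, O8-H8 and C10-H8 are about equally far along. On the side of H3, at the transition state, N3-H3 and C4-H3 are about equally far along. Comparing the two new bonds to carbon, at the transition state, C10-H8 is further along than C4-H3, and for the two old bonds, O8-H8 is further along than N3-H3 at the transition state.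

We can also ask where each bond passes its midpoint. For H8, O8-H8 is half changed at 40% of the stretch of the path in which the bonds change and C10-H8 is half changed at 41% of that stretch. For H3, N3-H3 is half changed at 54% of that stretch and C4-H3 is half changed at 55% of that stretch.

As for a pause on the way, the path runs in one stage.

Last we go toward the product end and look at the same four bonds once again: at 76% of the stretch of the path in which the bonds change the electronic energy at B3LYP-D3(BJ)/def2-SVP in the gas phase is 2.3 kcal/mol above the complex of the two partners, with C4-H3 at 1.11 Å (bond order 0.78), C10-H8 at 1.09 Å (0.89), N3-H3 at 1.58 Å (0.14), O8-H8 at 1.82 Å (0.05).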